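Which bonds have to be made here, and which broken? You read them off the labels of this reaction: `C[Si](C)(C)[N:6]=[N+:2]=[N-:8].C1[CH:1]=[CH:5]1>>C[Si](C)(C)[N:6]1[N:2]=[N:8][C@@H:5]2C[C@H:1]12`. As drawn, from left to right, this step is a 1,3-dipolar cycloaddition of an azide to an alkene. Two bonds form, N6-C1 and N8-C5, and you draw none as broken outright. N6-N2 drops to a single bond, and C1-C5 drops to a single bond. What are the two molecules? On the left stands trimethylsilyl azide, `C[Si](C)(C)[N:6]=[N+:2]=[N-:8]`: a silicon atom with three methyl groups, bonded to N6 of the chain N6, N2, N8. N2 carries the formal plus charge and N8 the formal minus charge. Its partner is cyclopropene, `[CH:5]1=[CH:1]C1`, a ring of three carbons in which C1 and C5 share the double bond and a methylene carbon closes the ring. What sits on the reacting carbons? Each of C1 and C5 holds one hydrogen and the methylene carbon. What do you get? In `C[Si](C)(C)[N:6]1[N:2]=[N:8][C@@H:5]2C[C@@H:1]21`, N6, N2, N8, C5 and C1 make a five-membered ring with a double bond between N2 and N8, and that ring shares C1-C5 with the three-membered ring. The product carries formal charges on none of its atoms.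

The barriers told here are electronic energies, all at B3LYP-D3(BJ)/def2-SVP; every structure stays as optimised in the gas phase; a solvent model changes the energy alone; each barrier stands above the separated molecules. For this step a barrier of 11.9 kcal/mol in a conductor-like polarizable continuum model of acetonitrile stands beside one of 11.0 kcal/mol in the SMD (solvation model based on density) continuum model of acetonitrile; the shift with the change of model is -0.9 kcal/mol. Taking the 647 counted steps of the class together, the median shift of the barrier is -1.4 kcal/mol; eight of ten lie between -1.7 kcal/mol and -1.0 kcal/mol; this step, itself counted, lies above that span. Turning to a further step of this class, its barrier in the conductor-like model of acetonitrile less 1.4 kcal/mol stands for the one in the SMD model of acetonitrile; the margin on that is 0.4 kcal/mol, the farthest that the span runs from its median; such a margin leaves each model's own error aside. This step's barrier by the rule is 11.9 kcal/mol less 1.4 kcal/mol, which is 10.5 kcal/mol; the calculation in the SMD model of acetonitrile gives 11.0 kcal/mol, and that leaves 0.5 kcal/mol, outside the margin; the barrier in the conductor-like model of acetonitrile, left as it is, lies 0.9 kcal/mol from the value computed in the SMD model of acetonitrile.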